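Notes for later, on one step. Start with the drawing: `O=C[C:2]#[N+:7][S-:8].CS[CH:9]=[CH2:6]>>CS[C@@H:9]1[C:2](C=O)=[N:7][S:8][CH2:6]1`. On the left partner, C2 carries an aldehyde group and is joined by a triple bond to N7. N7 has the formal plus charge and is joined to S8, the terminal atom of the chain, which has the formal minus charge. On the right partner, C9 carries a methylthio group, bound through its sulfur, and one hydrogen, while C6 is a plain methylene end. A double bond joins C9 and C6.

On the right of the arrow both groups stay where they were: the aldehyde group is still on C2 and the methylthio group is still on C9. So the carbon with the aldehyde group links to the carbon with the methylthio group, and the terminal sulfur links to the methylene end. C2-C9 forms, and S8-C6 forms. C2-N7 is drawn triple on the left and double on the right, and C9-C6 drops to a single bond. The drawn product holds a five-membered ring, and it carries no formal charges.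

As drawn, from left to right, this step is a 1,3-dipolar cycloaddition of a nitrile sulfide to an alkene.

For the numbers from here on, the level is B3LYP-D3(BJ)/def2-SVP in the gas phase and the energies are given in electronic energy, unless something else is named; a barrier is counted from the complex of the two partners. Likewise, the bond orders are of Wiberg's kind, in the IAO basis.

The atoms to watch are C2 and C9, then S8 and C6, the partners in the two new bonds. 2% into the stretch of the path in which the bonds change, the electronic energy at B3LYP-D3(BJ)/def2-SVP in the gas phase stands at 5.2 kcal/mol above the complex of the two partners; C2-C9 is 2.60 Å long (bond order 0.06), S8-C6 is 3.06 Å long (0.06).

Where does the transition state lie? The transition state comes at 32% of the stretch of the path in which the bonds change.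

How high is the top of the climb? The calculation gives a 9.6 kcal/mol barrier in electronic energy above the complex of the two partners at B3LYP-D3(BJ)/def2-SVP in the gas phase. Beside it stands a 12.5 kcal/mol barrier in electronic energy above the complex of the two partners at ωB97M-V/def2-TZVP//B3LYP-D3(BJ)/def2-SVP in the gas phase.

How far have the bond changes come at the transition state? Judged by how far the bond changes have come at the transition state, 26% on average (under 40% early, over 60% late), the transition state is early; the per cent of the stretch says where it lies on the way, which is another measure. The path has a single stage.

Past the top of the climb, the atoms to watch are still C2, C9, S8 and C6. 51% into the stretch of the path in which the bonds change, the electronic energy at B3LYP-D3(BJ)/def2-SVP in the gas phase stands at 4.1 kcal/mol above the complex of the two partners; C2-C9 is 1.90 Å long (bond order 0.61), S8-C6 is 2.70 Å long (0.50). At 51% of that stretch the path is not yet at its end: the energy there lies 45.9 kcal/mol above the minimum at the product end of the path. The step as a whole comes with a reaction energy of -41.8 kcal/mol in electronic energy between the minima at the two ends of the path at B3LYP-D3(BJ)/def2-SVP in the gas phase. B3LYP-D3(BJ)/def2-SVP puts this step's reaction energy too high: on the same geometries ωB97M-V/def2-TZVP gives -52.2 kcal/mol.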